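`[CH2:1]=[N+:7]=[N-:3].CC(=O)c1ccc([C:9]#[C:2]C)cc1`

Exam question: when `C=[N+]=[N-]` closes a ring onto four alkynes that differ only in the aryl group on C9, how high is each barrier, and which other quantity changes from member to member along with it?

Take the drawing of the 4-acetylphenyl member, `[CH2:1]=[N+:7]=[N-:3].CC(=O)c1ccc([C:9]#[C:2]C)cc1>>CC(=O)c1ccc([C:9]2=[C:2](C)[CH2:1][N:7]=[N:3]2)cc1`. The two alkyne carbons carry different groups: C2 bears a methyl group and C9 bears the aryl ring. In the other reactant, C1 is a methylene end bonded to N7, and N7 is bonded to the terminal N3.

All four members share this reacting core. Two bonds form, C1-C2 and N3-C9, and the atoms C1, C2, C9, N3 and N7 end up in one ring of five atoms. C1-N7 drops to a single bond, and the triple bond C2-C9 is drawn as a double bond in the product. The methyl group stays on C2, and the aryl group stays on C9.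

What differs lies outside that ring, on the aryl group. The reacting atoms themselves are the same throughout. In the 4-acetylphenyl, 4-nitrophenyl and 4-(methoxycarbonyl)phenyl members, the group stands three ring bonds away from the ring carbon bonded to C9. In the 3-nitrophenyl member, it stands two ring bonds away. Sorted by the group itself, the 3-nitrophenyl and 4-nitrophenyl members both carry a nitro group, while the 4-acetylphenyl and 4-(methoxycarbonyl)phenyl members both have a carbonyl carbon attached to the ring.

How high, then, is the climb to the transition state in each member? Unless something else is named, an energy here is an electronic energy at ωB97M-V/def2-TZVP on geometries from B3LYP-D3(BJ)/def2-SVP in the gas phase and a barrier is counted from the complex of the two partners. In rising order of the barrier in electronic energy above the complex of the two partners at ωB97M-V/def2-TZVP//B3LYP-D3(BJ)/def2-SVP in the gas phase: the 3-nitrophenyl member, 21.3 kcal/mol, and the 4-nitrophenyl member, 21.3 kcal/mol, and the 4-(methoxycarbonyl)phenyl member, 22.2 kcal/mol, and the 4-acetylphenyl member, 22.2 kcal/mol, about the same. The whole spread comes to a range of 0.9 kcal/mol between the lowest and the highest value of the barrier in electronic energy above the complex of the two partners at ωB97M-V/def2-TZVP//B3LYP-D3(BJ)/def2-SVP in the gas phase in the series.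

Does the reaction energy change along with the barrier? In rising order of the reaction energy in electronic energy between the minima at the two ends of the path at ωB97M-V/def2-TZVP//B3LYP-D3(BJ)/def2-SVP in the gas phase: the 3-nitrophenyl member, -51.6 kcal/mol, and the 4-nitrophenyl member, -51.5 kcal/mol, and the 4-acetylphenyl member, -51.4 kcal/mol, and the 4-(methoxycarbonyl)phenyl member, -51.3 kcal/mol, about the same.

Next comes the geometry of the saddle point, where the question is how far apart the atoms of each new bond still stand. For the two members with a nitro group, the optimised structures have lengths of 2.16 Å for C1-C2 and 2.48 Å for N3-C9 at the transition state of the 3-nitrophenyl member, and lengths of 2.14 Å for C1-C2 and 2.53 Å for N3-C9 at the transition state of the 4-nitrophenyl member. Turning to the two members with a carbonyl carbon on the ring, the calculation has lengths of 2.16 Å for C1-C2 and 2.50 Å for N3-C9 at the transition state of the 4-(methoxycarbonyl)phenyl member, and lengths of 2.15 Å for C1-C2 and 2.51 Å for N3-C9 at the transition state of the 4-acetylphenyl member.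

Distances leave one matter open, and bond orders take it up: bond orders are Wiberg bond orders in the IAO basis, at B3LYP-D3(BJ)/def2-SVP. How far has each new bond come on its way to the product? Looking again at the nitro pair, C1-C2 has covered 33% of the way to its product bond order at the transition state of the 3-nitrophenyl member, and N3-C9 has covered 18% of the way to its product bond order. In the other member of that pair, C1-C2 has covered 34% of the way to its product bond order at the transition state of the 4-nitrophenyl member, and N3-C9 has covered 16% of the way to its product bond order.

Which new bond has come further in the two remaining members? C1-C2 is further along than N3-C9 at the transition state of the 4-acetylphenyl member, and at the transition state of the 4-(methoxycarbonyl)phenyl member, C1-C2 is further along than N3-C9.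

Where on the path, finally, does the saddle point stand? The transition state is early in all four members.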